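Look at the reaction on the board: `C/[N:5]=[N+:6](/C)[O-:1].C[CH:7]=[CH2:4]>>C[N:5]1[N:6](C)[O:1][C@H:7](C)[CH2:4]1`. Which bonds have to be made? Two: N5-C4 forms, and O1-C7 forms. And which have to be broken? As drawn, no bond is lost outright, and no atom leaves either partner. What goes is one line of each double bond: N5-N6 drops to a single bond, and C4-C7 drops to a single bond, all in the same step.

Now take the partners one at a time. Here is the nitrogen partner, an azoxy compound: `C/[N:5]=[N+:6](/C)[O-:1]`. What do you see on it? N5 carries one methyl group and a double bond to N6. N6 carries the other methyl group and O1, and it bears the formal positive charge. O1 is bonded to N6 alone and bears the formal negative charge. So you have a chain of three atoms, N5, N6 and O1, and its two ends are the atoms that take on new partners. Here is the other partner, propene: `C[CH:7]=[CH2:4]`. C4 is the methylene end of the double bond; C7 carries the methyl group and one hydrogen. Which end goes to which atom? The arrow answers that: C4 ends up on N5, and C7 ends up on O1, so the methyl-bearing carbon stands next to oxygen.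

Now the product: `C[N:5]1[N:6](C)[O:1][C@H:7](C)[CH2:4]1`. Count around the ring as drawn, and you pass five atoms: O1, N6, N5, C4, C7. What became of the formal charges? The product bears none: N6 now has three single bonds, to its methyl group, to N5 and to O1, and N5 has three single bonds, to its methyl group, to N6 and to C4. The line between N6 and O1 is single on both sides of the arrow. C7 holds O1, C4, its methyl group and one hydrogen, and the drawing fixes its configuration. And the saddle point between the two sides? There the five reacting atoms form a ring, and the calculation describes that transition state as exo.

No structure was relaxed in a solvent: each number there rests on single points at the gas-phase geometries and is set against the gas phase; energies are electronic, at B3LYP-D3(BJ)/def2-SVP, the barrier counted from the complex of the two partners; 0.5 kcal/mol or less counts as about the same. The calculation gives this step a barrier of 27.5 kcal/mol in the gas phase. For acetonitrile, the conductor-like model raises the barrier by 1.0 kcal/mol; SMD raises it by 0.7 kcal/mol. For toluene, the conductor-like model raises the barrier by 0.6 kcal/mol; SMD raises it by 0.3 kcal/mol: the second counts as about the same as in the gas phase. In the conductor-like model the barrier comes out about the same in acetonitrile and in toluene: 0.4 kcal/mol apart. Charges are IAO charges. The labelled atoms are N5, N6 and O1 of the azoxy compound as drawn and C4 and C7 of propene, and at them N5-C4 forms, O1-C7 forms, N5-N6 drops to a single bond and C4-C7 drops to a single bond. The labelled atoms bear 0.35 e less charge, whatever its sign, at the transition state than at the reactant end of the path. Take 100 steps computed alike whose labelled atoms bear over 0.10 e less charge, signs aside, at the transition state: acetonitrile in the conductor-like model lowers the barrier in 31 of them, leaves it about the same in 35 and raises it in 34; this step is among the 34 with the higher barrier; in SMD acetonitrile raises this step's barrier.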